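Two molecules are drawn, and each carries one group on each of its reacting ends. The first is `C[N-:6][N+:5]#[C:8]C(F)(F)F`: N6 carries a methyl group, C8 carries a trifluoromethyl group, and N5 stands between them, joined to both, with a formal positive charge on N5 and a formal negative charge on N6. The second is `C/[CH:1]=[CH:2]\OC(F)(F)F`: C1 carries a methyl group, C2 carries a trifluoromethoxy group through its oxygen, and the two substituents stand cis across the C1-C2 double bond.

Which ends can meet? The termini C8 and N6 must each find an alkene carbon, and there are two ways to pair them. One pairing is `C[N-:6][N+:5]#[C:8]C(F)(F)F.C/[CH:1]=[CH:2]\OC(F)(F)F>>C[N:6]1[N:5]=[C:8](C(F)(F)F)[C@H:1](C)[C@@H:2]1OC(F)(F)F`: C8-C1 forms and N6-C2 forms, and the trifluoromethoxy-bearing carbon ends up bonded to N6. This is the trifluoromethoxy-bearing carbon at nitrogen path. The other pairing is `C[N-:6][N+:5]#[C:8]C(F)(F)F.C/[CH:1]=[CH:2]\OC(F)(F)F>>C[N:6]1[N:5]=[C:8](C(F)(F)F)[C@@H:2](OC(F)(F)F)[C@H:1]1C`: C8-C2 forms and N6-C1 forms, and the trifluoromethoxy-bearing carbon ends up bonded to C8. This is the trifluoromethoxy-bearing carbon at carbon path. On both, C1-C2 drops to a single bond, N5-C8 drops from a triple to a double bond, and the product holds a five-membered ring of N6, N5, C8, C1 and C2. Each path is one reaction step.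

Which pairing should have the lower barrier? The forecaster reasoned that the trifluoromethyl group would make the dipole electron-poor. It expected the dipole's empty orbital and the alkene's filled one to govern the encounter. That empty orbital was expected to sit most heavily on C8. The forecaster thought that the oxygen lone pair would push density from C2 onto C1 and give the filled orbital its largest share there. Matching these large coefficients should bond C8 to C1 and N6 to C2. The forecaster expected that the trifluoromethoxy-bearing carbon at nitrogen path would have the lower barrier, and it thought that the other path would lie above it by a definite gap.

Energies are given in electronic energy at ωB97M-V/def2-TZVP//B3LYP-D3(BJ)/def2-SVP in the gas phase and a barrier is counted from the separated molecules, unless something else is named. On the order of the two barriers, the blind forecast that the trifluoromethoxy-bearing carbon at nitrogen path would have the lower barrier holds: the barrier in electronic energy above the separated molecules at ωB97M-V/def2-TZVP//B3LYP-D3(BJ)/def2-SVP in the gas phase on the trifluoromethoxy-bearing carbon at carbon path, 9.7 kcal/mol, is higher than that on the trifluoromethoxy-bearing carbon at nitrogen path, 7.6 kcal/mol. The blind forecast of 3.0 kcal/mol for the gap by which the trifluoromethoxy-bearing carbon at nitrogen path would lie below the other, both barriers taken in electronic energy above the separated molecules at ωB97M-V/def2-TZVP//B3LYP-D3(BJ)/def2-SVP in the gas phase, came out 0.9 kcal/mol too large, which counts as a hit.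

The trifluoromethoxy-bearing carbon at nitrogen path is favoured over the trifluoromethoxy-bearing carbon at carbon path, of the paths computed, and the barrier in electronic energy above the separated molecules at ωB97M-V/def2-TZVP//B3LYP-D3(BJ)/def2-SVP in the gas phase of the trifluoromethoxy-bearing carbon at nitrogen path lies 2.1 kcal/mol below that of the trifluoromethoxy-bearing carbon at carbon path.

What do the two transition states have in common? By bond order is meant the Wiberg bond order in the IAO basis, by charge the IAO charge, at B3LYP-D3(BJ)/def2-SVP. Each has the reacting atoms in a ring of five atoms, and the transition state is early in both paths. The two paths are about the same in the mean share of their change in bond order that the two forming bonds have made, the charge on C8 and the charge on N6, all at the transition state.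

Where, then, do they part? One measure is how evenly the two forming bonds have moved: the synchronicity at the transition state of the trifluoromethoxy-bearing carbon at carbon path, 0.90, is larger than that at the transition state of the trifluoromethoxy-bearing carbon at nitrogen path, 0.82. For one of the two paths the calculation can say this bond by bond: C8-C2 and N6-C1 are about equally far along at the transition state of the trifluoromethoxy-bearing carbon at carbon path.

Do the charges on the alkene carbons tell the two transition states apart? The optimised structures have C1 with a charge of -0.15 e at the transition state of the trifluoromethoxy-bearing carbon at nitrogen path and C2 with a charge of 0.03 e. Beside them stand C2 with a charge of 0.01 e at the transition state of the trifluoromethoxy-bearing carbon at carbon path and C1 with a charge of -0.12 e.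

The two products are isomers of one another, each with its five-membered ring closed. The reaction energy in electronic energy between the separate, relaxed molecules of the two sides at ωB97M-V/def2-TZVP//B3LYP-D3(BJ)/def2-SVP in the gas phase on the trifluoromethoxy-bearing carbon at nitrogen path, -78.0 kcal/mol, is lower than that on the trifluoromethoxy-bearing carbon at carbon path, -72.8 kcal/mol.

A second set of barriers stands beside the first: the barrier in electronic energy above the separated molecules at B3LYP-D3(BJ)/def2-SVP in the gas phase on the trifluoromethoxy-bearing carbon at carbon path, 4.5 kcal/mol, is higher than that on the trifluoromethoxy-bearing carbon at nitrogen path, 1.6 kcal/mol.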